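Let us look at what sits around the reacting atoms in `[CH2:6]=[CH:2]CN1c2[c:9]c(-c3cccc(C(=O)NC4CC4)c3)c(cc2C2(C1=O)CCCC2)Cl>>C1CCCC21C(N1c3[c:9]([CH2:6][CH:2]C1)c(-c1cc(ccc1)C(=O)NC1CC1)c(Cl)cc32)=O`. C9 carries the radical on the benzene ring. One neighbouring ring carbon bears the lactam nitrogen, and the other bears the aryl group with the cyclopropyl amide. The chlorine sits on the next ring carbon beyond that aryl group. The lactam nitrogen carries the allyl group, with C2 as its inner carbon and C6 as its terminal methylene. C6-C9 forms and C6-C2 falls to a single bond, and the product carries its radical on C2.

As drawn, the step is an attack of an aryl radical on an allyl group that closes a six-membered ring.

From the structures one would expect the very reactive aryl radical to attack C6 with ease. The forecaster reasoned that the main cost would be geometric. It thought the five-membered lactam would splay the angles outside the ring and move the allyl arm away from C9. It also expected the alkene terminus to need an approach close to the arene plane on a short tether. The forecaster expected a barrier above that of a simple intermolecular aryl addition. It expected a long forming bond, shortened a little by this cost.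

In the reactant we have C6-C2 of length 1.32 Å at the reactant end of the path. How long are the two bonds at the transition state? The computed structure has C6-C9 measuring 2.35 Å in the transition structure and C6-C2 measuring 1.35 Å at the transition state. The forecast of 2.30 Å for C6-C9 proved 0.05 Å too short. In the product we find C6-C9 at 1.51 Å at the product end and C6-C2 measuring 1.49 Å at the path's product end.

How large is the barrier, and where does the step finish? Barriers count from the starting minimum, as gas-phase electronic energy. OrbMol v2 (a neural network potential) produced energies and structures. The calculation returns a 3.9 kcal/mol barrier. The blind forecast of 8.0 kcal/mol for the barrier proved 4.1 kcal/mol too high. For the whole step we write down a -38.7 kcal/mol reaction energy from one end of the path to the other. The path was followed from a single starting conformer. The potential aims to copy ωB97M-V/def2-TZVPD.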